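Both reactions join a substituted furan to the same nitroso compound, `C[N:1]=[O:6]`. The ring `CC(=O)N[c:8]1[cH:7][cH:9][cH:2]o1` carries an acetamido group on C8, and the ring `CC[c:8]1[cH:7][cH:9][cH:2]o1` carries an ethyl group there. Nothing else differs. C8 is a ring carbon bonded to the ring oxygen, and C8-N1 forms at this carbon. C2 is bonded to the same ring oxygen, and C2-O6 forms there. The varied group sits on an atom that gains a bond. Within the ring, C7-C9 rises to a double bond. C8-C7 drops to a single bond, C9-C2 drops to a single bond and N1-O6 drops to a single bond. At the transition state the reacting atoms form a ring of six atoms, and both members are endo.

What should the group on C8 do to the barrier? The forecaster reasoned that the nitroso partner would pull electron density out of the ring. It reasoned that the ethyl group would be only a weak donor. The forecaster thought the acetamido nitrogen would remain the much stronger donor despite sharing its lone pair with the carbonyl. That nitrogen should support the positive charge expected to develop at C8. The forecaster concluded that the acetamido member would have the lower barrier and guessed the size of the gap.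

Barriers are counted from the separated molecules; unless something else is named they are given in electronic energy, in the gas phase, at ωB97M-V/def2-TZVP//B3LYP-D3(BJ)/def2-SVP. On the ranking of the two members, the blind forecast that the acetamido member would have the lower barrier holds: the barrier in electronic energy above the separated molecules at ωB97M-V/def2-TZVP//B3LYP-D3(BJ)/def2-SVP in the gas phase for the acetamido member, 14.7 kcal/mol, is lower than that for the ethyl member, 16.7 kcal/mol. The blind forecast of 2.0 kcal/mol for the gap by which the acetamido member would lie below the other, both barriers taken in electronic energy above the separated molecules at ωB97M-V/def2-TZVP//B3LYP-D3(BJ)/def2-SVP in the gas phase, came out exactly right, which counts as a hit.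

What does the change do, read from one member to the other? Set side by side, the barrier in electronic energy above the separated molecules at ωB97M-V/def2-TZVP//B3LYP-D3(BJ)/def2-SVP in the gas phase of the acetamido member lies 2.0 kcal/mol below that of the ethyl member.

What do the two transition states look like, bond by bond? By bond order is meant the Wiberg bond order in the IAO basis, at B3LYP-D3(BJ)/def2-SVP. The group stands on C8. The next bond to ask about is C8-N1. In the optimised structures, C8-N1 at the transition state of the acetamido member, 1.72 Å, is longer than that bond at the transition state of the ethyl member, 1.68 Å.

What of the other new bond, at the far side of the ring oxygen? Here the two members are about the same in the C2-O6 distance, the mean share of their change in bond order that the two forming bonds have made and the synchronicity, all at the transition state.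

Which bond has come further within each member? At the transition state of the ethyl member, C2-O6 is less advanced than C8-N1, and at the transition state of the acetamido member, C2-O6 is less advanced than C8-N1. Along the path, the transition state is central in both members.

Where does the step end? The reaction energy in electronic energy between the separate, relaxed molecules of the two sides at ωB97M-V/def2-TZVP//B3LYP-D3(BJ)/def2-SVP in the gas phase for the acetamido member, -8.8 kcal/mol, is lower than that for the ethyl member, -6.7 kcal/mol.

One last look goes to the two barriers. The ethyl member has a barrier for the ethyl member of 11.7 kcal/mol in electronic energy above the separated molecules at B3LYP-D3(BJ)/def2-SVP in the gas phase. The acetamido member has a barrier for the acetamido member of 10.7 kcal/mol in electronic energy above the separated molecules at B3LYP-D3(BJ)/def2-SVP in the gas phase.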